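In `C[C@@H:7]1[O:8][C:6](=O)[CH2:3]1>>C[CH:7]=[CH2:3].O=[C:6]=[O:8]`, a methyl group sits on C7 and a carbonyl oxygen on C6, and these two ring carbons are the neighbours of the ring oxygen O8. In this step, as in every member of its class, a carbon-carbon bond breaks, a carbon-oxygen bond breaks, a carbon-carbon single bond becomes a double bond and a carbon-oxygen single bond becomes a double bond; the members are steps that start from one molecule, all from two public data sets and recomputed here. Of a structure only the changing bonds, and which of them have an atom in common, decide on membership; 9 non-hydrogen atoms is the largest member's size. The starting molecule is a lactone, a cyclic ester whose ring of four atoms runs O8, C6, C3, C7. No other group sits on the ring. C7 is a stereocentre as drawn: it bears the methyl group, one hydrogen, O8 and the methylene carbon C3. C3 carries two hydrogens and links C7 to the carbonyl carbon C6. C6 holds its carbonyl oxygen by a double bond and has single bonds to C3 and O8, and O8 is the ester oxygen that bridges C6 and C7. C3-C6 breaks and C7-O8 breaks, and these two ring bonds share no atom. C7-C3 rises to a double bond and C6-O8 rises to a double bond. Each bond that breaks shares an atom with both of these: C3-C6 has C3 in common with C7-C3 and C6 in common with C6-O8, and C7-O8 has C7 in common with C7-C3 and O8 in common with C6-O8. One molecule gives two: propene, with a new double bond between the methyl-bearing C7 and the methylene end C3, and carbon dioxide, in which C6 bears two double bonds to oxygen, one of them to O8. On geometries from B3LYP-D3(BJ)/def2-SVP throughout: electronic energies in the gas phase, with barriers from the minimum at the reactant end of the path. This step's barrier is 37.1 kcal/mol at B3LYP-D3(BJ)/def2-SVP and 41.3 kcal/mol at ωB97M-V/def2-TZVP: it moves by +4.2 kcal/mol. Eight of ten of the 99 steps of its class computed alike show a move between +1.7 kcal/mol and +5.4 kcal/mol, with a median of +3.8 kcal/mol: this step lies inside that span. An estimate for a next step of the class computed alike: its barrier at B3LYP-D3(BJ)/def2-SVP and the class's median on top, 2.1 kcal/mol either way, for the barrier at ωB97M-V/def2-TZVP; eight of ten or more of the counted steps bear that out. If nothing is added, this step's barrier at B3LYP-D3(BJ)/def2-SVP is 4.2 kcal/mol off the one at ωB97M-V/def2-TZVP; once the median is added the distance is 0.4 kcal/mol (the sum: 40.9 kcal/mol): within the allowance. This step is itself among the 99 steps counted.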